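The bonds to be made in `C[C:10](=[O:9])[C:5](c1cccnc1)=[C:6]=[O:8].C[C:3]#[CH:2]>>C[c:10]1[o:9][c:3](C)[cH:2][c:6](=[O:8])[c:5]1-c1cccnc1` are O9-C3 and C6-C2.

As drawn, from left to right, this step is a [4+2] cycloaddition of an alpha-oxoketene with an alkyne to a 4H-pyran-4-one.

What does the ketene partner bring? In `C[C:10](=[O:9])[C:5](=[C:6]=[O:8])c1cccnc1`, C5 is double-bonded to C6, and C6 is double-bonded to O8. C5 also carries a pyridine ring and the acetyl carbon C10. C10 bears a methyl group and is double-bonded to O9. The chain O9, C10, C5, C6 holds four atoms, with O9 and C6 at its two ends.

What does the alkyne partner bring? `[CH:2]#[C:3]C` is propyne. C3 and C2 are joined by a triple bond, C3 bears a methyl group, and C2 bears one hydrogen.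

Which end meets which? As drawn, O9 bonds to C3, the alkyne carbon with the methyl group, and C6 bonds to C2, the alkyne carbon with the hydrogen.

What has to be broken? No bond has to be broken outright; the drawn changes are changes of order. O9-C10 drops to a single bond, and C5-C6 drops to a single bond. C10-C5 rises to a double bond, and C3-C2 drops to a double bond.

What is new in the product? `C[c:3]1[cH:2][c:6](=[O:8])[c:5](-c2cccnc2)[c:10](C)[o:9]1` holds a six-membered ring of O9, C3, C2, C6, C5 and C10, with O9 as its one oxygen. In that ring C6 bears O8 as a carbonyl oxygen, C5 the pyridine ring, C10 and C3 one methyl group each, and C2 its hydrogen.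

Gas phase, electronic energies, barriers from the separated molecules; the geometries come from B3LYP-D3(BJ)/def2-SVP. At M06-2X/def2-TZVP this step's barrier is 21.5 kcal/mol, at ωB97M-V/def2-TZVP 20.4 kcal/mol: a move by -1.1 kcal/mol. Of its class 127 steps are computed alike: for them that move has a median of -1.0 kcal/mol, and eight of ten lie between -1.6 kcal/mol and -0.3 kcal/mol: this step lies inside that span. The barrier at M06-2X/def2-TZVP with the class's median added came within 0.7 kcal/mol of the barrier at ωB97M-V/def2-TZVP in eight of ten or more of these steps: allow for as much on a next step of the class. On this step itself 21.5 kcal/mol with the median added gives 20.5 kcal/mol, 0.1 kcal/mol from the 20.4 kcal/mol at ωB97M-V/def2-TZVP: within that allowance; without the median added the miss is 1.1 kcal/mol; this step is one of the 127 steps counted.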